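Student: If all you have is the drawing of this ring, how closely can you say how it falls apart into a diene and sulfur dioxide?

That is a good case to test yourself on, so let us go through it slowly. A forecaster was given the drawn structures, the list of bonds that change, and the level and medium of the calculation. It was given no energy, no distance and no bond order. The starting molecule is `C[C:5]1=[CH:9][CH2:4][O:6][S@@:2](=O)[CH2:7]1`, a ring of six atoms as drawn. Going round it, S2 is bonded to O6 and to C7, O6 is bonded to C4, C4 to C9, C9 to C5, and C5 to C7. C5 carries the methyl group, and S2 carries a further oxygen outside the ring. The products are `C[C:5]([CH:9]=[CH2:4])=[CH2:7]` and `O=[S:2]=[O:6]`. Reading one side against the other, C7-S2 breaks and C4-O6 breaks. C7-C5 rises to a double bond, and so do C9-C4 and S2-O6, while C5-C9 drops to a single bond. All the reacting atoms belong to the ring itself.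

Now the reasoning from the structures alone. The forecaster pictured both ring bonds to the sulfur dioxide unit opening through one cyclic transition state. It reasoned that the barrier should stay within reach of gentle warming, because both bonds would weaken as the diene gains its conjugation. For the distances, the forecaster argued that the carbon-sulfur bond starts out as the longer and weaker of the two. It thought that the methyl-bearing C5 next to C7 would stabilise developing allylic character there, so that C7-S2 should be stretched further at the saddle point. The carbon-oxygen bond was expected to be stretched less. On the position of the transition state, the forecaster reasoned that the release of a stable small molecule would pull the step downhill, yet that both bonds should still be substantially engaged, so it expected a saddle point midway along the path.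

Then the calculation. It locates an exo transition state in which the reacting atoms form a ring of six atoms, with a single imaginary frequency of 373i cm-1, and the path has a single stage. Take the carbon-sulfur bond as our starting point. The optimised ring has a C7-S2 distance of 1.85 Å at the reactant end of the path, and the saddle point has a C7-S2 distance of 2.29 Å at the transition state. The forecast of 2.45 Å for C7-S2 came out 0.16 Å too long. The carbon-oxygen bond goes from a C4-O6 distance of 1.43 Å at the reactant end of the path to a C4-O6 distance of 2.00 Å at the transition state. For this second distance, the forecast of 2.05 Å for C4-O6 came out 0.05 Å too long, which counts as a hit. The guess that C7-S2 would be stretched further did not hold: it is still the longer bond, but C4-O6 has lengthened more.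

Distances tell only part of what a bond is doing, and bond orders are the other measure; the charges are IAO charges and the bond orders are of Wiberg's kind, in the IAO basis, at B3LYP-D3(BJ)/def2-SVP. By that measure the bond order of C7-S2 at the transition state, 0.42, and that of C4-O6, 0.38, are about the same. Counted as progress, C7-S2 has made 55% of its change in bond order at the transition state, and C4-O6 has made 60% of its change in bond order. The remaining ring bonds can be read at the same point: the calculation shows C7-C5 with a bond order of 1.38, C9-C4 with a bond order of 1.44 and C5-C9 with a bond order of 1.40. For the whole set of changing bonds the analysis yields a synchronicity of 0.95 at the transition state. On average the two breaking bonds stand at 58% of their change in bond order at the transition state. Concerning where the saddle point lies along the path, the blind forecast that the transition state would be central holds: the saddle point is central.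

What is left is the height of the climb, and for that we need a convention: energies are given in free energy (low modes after Grimme, 1 M) at ωB97M-V/def2-TZVP//B3LYP-D3(BJ)/def2-SVP in the gas phase, unless something else is named, and a barrier is counted from the reactant at its lowest located minimum. The two sides of the reaction are separated by a -4.8 kcal/mol reaction energy in free energy (low modes after Grimme, 1 M) between the separate, relaxed molecules of the two sides at ωB97M-V/def2-TZVP//B3LYP-D3(BJ)/def2-SVP in the gas phase. The ring opening itself has a barrier of 23.7 kcal/mol in free energy (low modes after Grimme, 1 M) above the reactant at its lowest located minimum at ωB97M-V/def2-TZVP//B3LYP-D3(BJ)/def2-SVP in the gas phase. The blind forecast of 24.0 kcal/mol for the barrier in free energy (low modes after Grimme, 1 M) above the reactant at its lowest located minimum at ωB97M-V/def2-TZVP//B3LYP-D3(BJ)/def2-SVP in the gas phase came out 0.3 kcal/mol too high, which counts as a hit.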